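Notes to self, this one from the reactant end of the path. Two molecules stand there, each with every bond as drawn. One is the nitrile sulfide `C[C:1]#[N+:2][S-:4]`: a methyl group on C1, C1 triple-bonded to N2, N2 bonded to S4, with the formal plus charge on N2 and the formal minus charge on S4. The other is the alkene `CO/[CH:6]=[CH:3]/C=O`: C6 carries a methoxy group, C3 carries an aldehyde group, and C6 and C3 share the double bond. Labelled, the whole step runs `C[C:1]#[N+:2][S-:4].CO/[CH:6]=[CH:3]/C=O>>CO[C@H:6]1[C:1](C)=[N:2][S:4][C@@H:3]1C=O`.

As drawn, from left to right, this step is a 1,3-dipolar cycloaddition of a nitrile sulfide to an alkene.

Now to read off what the drawing demands. Two bonds form: C1-C6 and S4-C3. C1-N2 is drawn triple on the left and double on the right. C6-C3 drops to a single bond. The drawn product holds a five-membered ring of three carbons, one nitrogen and one sulfur. The methyl, methoxy and aldehyde groups all stay on the carbons that carried them, and all three of those carbons are now ring members.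

That leaves three things open. How high is the barrier? Where on the path does the transition state lie? And do C1-C6 and S4-C3 change together, or one after the other?

Conventions, for later me: energies are given in electronic energy at B3LYP-D3(BJ)/def2-SVP in the gas phase, unless something else is named, and a barrier is counted from the complex of the two partners. Also, by bond order is meant the Wiberg bond order in the IAO basis, by charge the IAO charge.

The two things to watch are the gaps that have to become new bonds, C1-C6 and S4-C3, each with its distance and its bond order. Here is where the atoms stand at the reactant end of the stretch. In the calculation, at 2% of the stretch of the path in which the bonds change the electronic energy at B3LYP-D3(BJ)/def2-SVP in the gas phase is 9.1 kcal/mol above the complex of the two partners, with C1-C6 at 2.53 Å (bond order 0.07), S4-C3 at 2.95 Å (0.04).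

Next, the top of the climb. Where does it sit? The computed path has it this way: the transition state lies at 34% of the stretch of the path in which the bonds change. Judged by how far the bond changes have come, the transition state is early.

And how high is that top? The climb comes out as a barrier of 16.5 kcal/mol in electronic energy above the complex of the two partners at B3LYP-D3(BJ)/def2-SVP in the gas phase. The second figure for the same saddle point is a barrier of 19.1 kcal/mol in electronic energy above the complex of the two partners at ωB97M-V/def2-TZVP//B3LYP-D3(BJ)/def2-SVP in the gas phase.

Now the question of the two new bonds, taken as a pair. Is there one event here, or are there two? The calculation finds that along the path the bonds change in one stage. Bond by bond, C1-C6 is half changed at 39% of the stretch of the path in which the bonds change, and S4-C3 is half changed at 53% of that stretch.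

One more place to look, on the product side of the saddle point: the same two distances, the same two bond orders, and the energy beside them. On the computed path, at 75% of the stretch of the path in which the bonds change the electronic energy at B3LYP-D3(BJ)/def2-SVP in the gas phase is 1.5 kcal/mol below the complex of the two partners, with C1-C6 at 1.58 Å (bond order 0.89), S4-C3 at 2.37 Å (0.66).

As computed, at 75% of that stretch the path is not yet at its end: the energy there lies 19.7 kcal/mol above the minimum at the product end of the path. Overall the step has a reaction energy of -21.2 kcal/mol in electronic energy between the minima at the two ends of the path at B3LYP-D3(BJ)/def2-SVP in the gas phase. B3LYP-D3(BJ)/def2-SVP puts this step's reaction energy too high: on the same geometries ωB97M-V/def2-TZVP gives -32.1 kcal/mol.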